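`C[N:1]([C:7](C(F)F)=[O:9])[SiH:3](C)C>>C/[N:1]=[C:7](\C(F)F)[O:9][SiH:3](C)C`

`C[N:1]([C:7](c1ccncc1)=[O:9])[SiH:3](C)C>>C/[N:1]=[C:7](\c1ccncc1)[O:9][SiH:3](C)C`

The pair shown is made of two reactions of a single class: from left to right as drawn, a 1,3-shift of a silyl group from nitrogen to oxygen each time.

Both the difluoromethyl member and the 4-pyridyl member turn on the same four atoms: N1, Si3, C7 and O9. The left-hand side of each is one molecule, an amide whose nitrogen N1 carries a methyl group and a dimethylsilyl group, with Si3 as the silicon, and whose carbonyl carbon C7 is double-bonded to O9. The right-hand side of each is again one molecule, an isomer of the left-hand one: N1 and C7 are joined by a double bond, and the dimethylsilyl group stands on O9. The right-hand side has the Si3-O9 bond, which the left-hand side lacks, and the Si3-N1 bond is gone. N1-C7 rises to a double bond and C7-O9 drops to a single bond. The one group that is changed is the third substituent on C7: a difluoromethyl group in the difluoromethyl member, a 4-pyridyl group in the 4-pyridyl member, each joined to C7 through a carbon atom. On both sides of each reaction that group stands directly on C7, an atom whose bonds change.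

Lower means more negative or less positive, and a lower member is named only where the two differ by more than 1.0 kcal/mol; structures are not part of the comparison: reactants and products are those optimised at B3LYP-D3(BJ)/def2-SVP for both levels; a reaction energy is, for both members, the difference between the reactant and the product, each at its lowest located minimum, left-hand side subtracted from right-hand side; neither the kind of energy nor the medium changes: each number is an electronic reaction energy in the gas phase.

At B3LYP-D3(BJ)/def2-SVP, 4.5 kcal/mol is computed as the reaction energy of the difluoromethyl member, 3.2 kcal/mol as that of the 4-pyridyl member: a difference of 1.3 kcal/mol, and the 4-pyridyl member lies lower.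

At ωB97M-V/def2-TZVP the difluoromethyl member shows a reaction energy of 2.7 kcal/mol, the 4-pyridyl member one of 1.8 kcal/mol; with a difference of 0.9 kcal/mol no lower member is named.

The 4-pyridyl member's reaction energy less the difluoromethyl member's equals the energy of an exchange on paper, in which the 4-pyridyl member's reaction runs forwards and the difluoromethyl member's backwards.

The difluoromethyl member's reaction energy shifts by -1.8 kcal/mol between B3LYP-D3(BJ)/def2-SVP and ωB97M-V/def2-TZVP; the 4-pyridyl member's shifts by -1.4 kcal/mol; the difference reads -1.3 kcal/mol at B3LYP-D3(BJ)/def2-SVP and -0.9 kcal/mol at ωB97M-V/def2-TZVP and so changes by 0.4 kcal/mol.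

For this class the count runs over 244 pairs, which draw on 171 reactions: the median sizes are 1.8 kcal/mol for the shift of a reaction energy and 0.4 kcal/mol for the change of a difference; in eight pairs out of ten the change stays at 0.8 kcal/mol or less; for the 119 pairs that can be ranked at B3LYP-D3(BJ)/def2-SVP, the ranking at ωB97M-V/def2-TZVP is the same in 87, reversed in 1 and too close to call in 31; this pair was itself counted.

If the pair is a new one of this class, take the difference as it stands at B3LYP-D3(BJ)/def2-SVP and use that value at ωB97M-V/def2-TZVP: eight pairs out of ten stay within 0.8 kcal/mol; of the 119 ranked pairs the ranking survives in 87; the 0.4 kcal/mol of a difference compares with 1.8 kcal/mol for a reaction energy on its own: at least double; agreement between the two settings is counted; the accuracy of either level is a separate matter.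

Carried over unchanged, this pair's difference would be off by 0.4 kcal/mol, within the 0.8 kcal/mol allowed; at B3LYP-D3(BJ)/def2-SVP the lower reaction energy belongs to the 4-pyridyl member; at ωB97M-V/def2-TZVP the call is too close.

How often such an estimate holds was counted on some computed cases of the class; for further cases it may hold less often.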